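`CC(=O)[CH:6]=[N+:3]=[N-:8].CCOC(=O)C[C:4]#[CH:5]>>CCOC(=O)C[C:4]1=[CH:5][N:8]=[N:3][C@H:6]1C(C)=O`

`[CH2:6]=[N+:3]=[N-:8].CCOC(=O)C[C:4]#[CH:5]>>CCOC(=O)C[C:4]1=[CH:5][N:8]=[N:3][CH2:6]1`

Read from left to right, both reactions drawn here are of one class: each is a 1,3-dipolar cycloaddition of a diazo compound to an alkyne.

The acetyl member and the hydrogen member share one alkyne, an ethyl ester in which a methylene group links the ester carbonyl carbon to C4. C4 is triple-bonded to the terminal carbon C5, which bears one hydrogen. The partner in each reaction is a diazo compound with the atom chain C6, N3, N8: C6 is double-bonded to N3, N3 is double-bonded to N8, and the formal charges are positive on N3 and negative on N8. That partner is diazoacetone in the acetyl member and diazomethane in the hydrogen member. The same changes are drawn for both reactions. Two bonds form, C6-C4 and N8-C5; C6-N3 drops to a single bond and C4-C5 drops to a double bond. None of the drawn bonds breaks completely. The one group that differs stands on C6, an atom that gains a bond: an acetyl group in the acetyl member, a hydrogen atom in the hydrogen member. Each product is a neutral ring of five atoms, C6, C4, C5, N8 and N3, with the ester side chain on C4. In the acetyl member's product, C6 bears the acetyl group and one hydrogen and is drawn with a defined configuration; in the hydrogen member's product, C6 is a methylene carbon.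

Every barrier below is an electronic energy in the gas phase; at 1.0 kcal/mol or less a gap counts as too close to call; both levels use one set of geometries, optimised at B3LYP-D3(BJ)/def2-SVP; a barrier means, for both members, the height above the separated molecules. At B3LYP-D3(BJ)/def2-SVP the barrier is 10.9 kcal/mol for the acetyl member and 12.1 kcal/mol for the hydrogen member, a gap of 1.2 kcal/mol with the acetyl member as the lower. The acetyl member's barrier stands at 16.0 kcal/mol and the hydrogen member's at 16.0 kcal/mol at ωB97M-V/def2-TZVP, alike to the tenth and so too close to call. The barriers move by +5.1 kcal/mol for the acetyl member and by +3.9 kcal/mol for the hydrogen member between B3LYP-D3(BJ)/def2-SVP and ωB97M-V/def2-TZVP; with its sign, as the hydrogen member's barrier less the acetyl member's, the gap reads +1.2 kcal/mol and then 0.0 kcal/mol: a move of 1.2 kcal/mol. With 407 pairs of 380 reactions of this class counted, the sizes of the moves have these medians: 3.6 kcal/mol for a barrier, 0.4 kcal/mol for a gap; for eight of ten gaps the move is 1.1 kcal/mol or less; the order that is called at B3LYP-D3(BJ)/def2-SVP, in 282 pairs, stands at ωB97M-V/def2-TZVP in 258, is turned round in 5 and is too close to call in 19; this pair is among those counted. As for a further pair of this class, the gap at B3LYP-D3(BJ)/def2-SVP stands for the gap at ωB97M-V/def2-TZVP, give or take 1.1 kcal/mol in eight cases of ten; a single barrier is another matter: its median move, 3.6 kcal/mol, is at least twice the gap's, 0.4 kcal/mol; none of these numbers says how accurate either level is. This pair's own move of the gap, 1.2 kcal/mol, lies beyond the 1.1 kcal/mol that covers eight cases of ten; the pair's order, called at B3LYP-D3(BJ)/def2-SVP, comes too close to call at ωB97M-V/def2-TZVP.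

How often such an estimate holds was counted on some computed cases of the class; for further cases it may hold less often.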